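Which bonds have to be made and broken in `O=[c:7]1[o:3][c:5](-c2cccc(-c3ccco3)c2)[n:6][s:4]1>>O=[C:7]=[O:3].c1cc(-c2ccco2)cc([C:5]#[N+:6][S-:4])c1`, and what is each molecule on the two sides?

Two bonds have to break, C5-O3 and S4-C7, and both lie in the ring of the reactant `O=[c:7]1[o:3][c:5](-c2cccc(-c3ccco3)c2)[n:6][s:4]1`. The step drawn here, read from left to right, is a loss of carbon dioxide from a 1,3,4-oxathiazol-2-one to a nitrile sulfide. Five atoms make up the ring, and they run carbon, oxygen, carbon, nitrogen, sulfur and back to the carbon they started from. C7 is the ring carbon between O3 and S4, and it carries a carbonyl oxygen outside the ring. C5 stands between O3 and N6, and it carries a benzene ring. That benzene ring has a furan ring at the position meta to C5, joined through the furan carbon next to the furan oxygen. Written out with localised bonds, the ring has a double bond between C5 and N6. No pair of atoms gets a bond that it lacks in the reactant. One product, `O=[C:7]=[O:3]`, is carbon dioxide, with C7 between O3 and the former carbonyl oxygen. In it C7-O3 rises to a double bond. The other product, `[S-:4][N+:6]#[C:5]c1cccc(-c2ccco2)c1`, is the nitrile sulfide, an open chain of C5, N6 and S4 on the same substituted benzene ring. C5-N6 is drawn there as a triple bond, with a positive formal charge on N6 and a negative formal charge on S4, the atom at the end of the chain.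

The two levels differ in how the energy is computed, not in the structures: the geometries are those of B3LYP-D3(BJ)/def2-SVP; electronic energies in the gas phase are used throughout; each reaction energy is taken between the separate, relaxed molecules of the two sides. From M06-2X/def2-TZVP to ωB97M-V/def2-TZVP this step's reaction energy goes from 17.3 kcal/mol to 22.0 kcal/mol; the shift is +4.7 kcal/mol. For this class (261 counted steps), the median shift is +4.7 kcal/mol, with eight of ten between +4.4 kcal/mol and +5.0 kcal/mol; this step, one of those counted, lies inside that span. With a further step of this class in hand, add 4.7 kcal/mol to its reaction energy at M06-2X/def2-TZVP to estimate the one at ωB97M-V/def2-TZVP, usually to within 0.3 kcal/mol, that span's farthest reach from its median; the margin is on the shift between the two levels alone, not on how accurate either level is. On this step 17.3 kcal/mol plus 4.7 kcal/mol gives 22.0 kcal/mol, which is the value computed at ωB97M-V/def2-TZVP to the tenth.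

How often such an estimate holds was counted on some computed cases of the class; for further cases it may hold less often.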